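`CCOC(=O)C[CH2:8][N+:9]#[C-:6]`

C8-C6 has to be made and C8-N9 has to be broken in `CCOC(=O)C[CH2:8][N+:9]#[C-:6]>>CCOC(=O)C[CH2:8][C:6]#[N:9]`. As drawn, from left to right, this step is a rearrangement of an isocyanide to a nitrile.

What is the starting molecule? It is an ethyl ester. From the carbonyl carbon of the ester group a chain of two methylene carbons runs out, and the methylene carbon at the end of that chain is C8. C8 bears two hydrogens, its methylene neighbour and N9. The isocyano group closes the chain: N9 is triple-bonded to the terminal carbon C6. As drawn, N9 carries a formal positive charge and C6 a formal negative charge, and the molecule as a whole is neutral.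

Which atoms carry the change? Three of them: C8, N9 and C6. One bond forms, C8-C6, and one breaks, C8-N9. The triple bond between N9 and C6 is drawn on both sides of the arrow.

What stays as it was? The ethyl group, the ester group and the methylene carbon beside it keep all their bonds, and C8 keeps its two hydrogens and its methylene neighbour. No atom enters or leaves, so reactant and product are isomers.

What is new in the product? The new bond C8-C6 links carbon to carbon, and the chain now ends in a cyano group. C6 bears C8 and N9, while N9 is the terminal atom, bonded to C6 alone. Neither of them carries a formal charge.

Gas phase, electronic energies, barriers from the reactant at its lowest located minimum; the geometries come from B3LYP-D3(BJ)/def2-SVP.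

This step's barrier is 43.4 kcal/mol at B3LYP/def2-SVP and 43.8 kcal/mol at B3LYP-D3(BJ)/def2-SVP: it moves by +0.4 kcal/mol. For that change the class's median is +0.2 kcal/mol over 192 steps computed alike; eight of ten lie between -0.1 kcal/mol and +0.4 kcal/mol; this step lies at the upper edge of that span. Between B3LYP/def2-SVP and B3LYP-D3(BJ)/def2-SVP the class's median move is small, +0.2 kcal/mol: on a next step of this class computed alike it is the allowance that counts: 0.3 kcal/mol around the barrier at B3LYP/def2-SVP with the median added, as in eight of ten or more of these steps. Tried on this step: 43.6 kcal/mol expected, 43.8 kcal/mol found at B3LYP-D3(BJ)/def2-SVP: off by 0.2 kcal/mol, inside the allowance.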